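In `O=[C:2]=[C:5](Cl)Cl.CCOC(=O)[C:9]#[C:3]CC>>CCOC(=O)[C:9]1=[C:3](CC)[C:2](=O)[C:5]1(Cl)Cl`, the bonds that have to be made are C5-C9 and C2-C3. No bond is lost outright as drawn. C5-C2 drops to a single bond, and C3-C9 passes from the triple bond on the left side to the double bond of the ring on the right. The two chlorines stay on C5, the oxygen stays on C2, the ester group stays on C9 and the ethyl group stays on C3. In the product, the four carbons C2, C3, C9 and C5 make up a four-membered ring. The step drawn here, read from left to right, is a [2+2] cycloaddition of a ketene with an alkyne to a cyclobutenone.

What is there to compare for this step? Its saddle point and the minima on both sides were optimised at B3LYP-D3(BJ)/def2-SVP, and that is the geometry's own level. Every other level here is a single point on those geometries. Two questions are open. What does each of the other levels do to the barrier? And what barrier stands at each level?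

A number needs its setting. The setting, unless another is named: electronic energy, B3LYP-D3(BJ)/def2-SVP, the gas phase, with a barrier measured from the separated molecules.

Which way does the barrier shift at the first of the single-point levels, and by how much? With B3LYP-D3(BJ)/def2-SVP as the reference, B3LYP/6-31G(d)//B3LYP-D3(BJ)/def2-SVP gives a barrier, counted from the separated molecules, that is 7.7 kcal/mol higher, in electronic energy in the gas phase. Now the second of them, with its own functional and its own basis set. With B3LYP-D3(BJ)/def2-SVP as the reference, ωB97M-V/def2-TZVP//B3LYP-D3(BJ)/def2-SVP gives a barrier, counted from the separated molecules, that is 7.9 kcal/mol higher, in electronic energy in the gas phase. The third single-point level remains. With B3LYP-D3(BJ)/def2-SVP as the reference, ωB97X-D/6-311+G(d,p)//B3LYP-D3(BJ)/def2-SVP gives a barrier, counted from the separated molecules, that is 6.2 kcal/mol higher, in electronic energy in the gas phase.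

That settles the shifts, and the barriers themselves come next. For the geometry's own level, the calculation gives a barrier that comes to 10.8 kcal/mol above the separated molecules, in electronic energy at B3LYP-D3(BJ)/def2-SVP in the gas phase. The first single-point level has a barrier that comes to 18.5 kcal/mol above the separated molecules, in electronic energy at B3LYP/6-31G(d)//B3LYP-D3(BJ)/def2-SVP in the gas phase. The second has a barrier that comes to 18.7 kcal/mol above the separated molecules, in electronic energy at ωB97M-V/def2-TZVP//B3LYP-D3(BJ)/def2-SVP in the gas phase. The third has a barrier that comes to 17.0 kcal/mol above the separated molecules, in electronic energy at ωB97X-D/6-311+G(d,p)//B3LYP-D3(BJ)/def2-SVP in the gas phase.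

One question is left: what energy separates the two sides of the drawn reaction, the two starting molecules on the left and the ring on the right? The geometry's own level has a reaction energy of -60.1 kcal/mol between the separate, relaxed molecules of the two sides, in electronic energy at B3LYP-D3(BJ)/def2-SVP in the gas phase. In the same order as before, the first single-point level has a reaction energy of -53.8 kcal/mol between the separate, relaxed molecules of the two sides, in electronic energy at B3LYP/6-31G(d)//B3LYP-D3(BJ)/def2-SVP in the gas phase. The second has a reaction energy of -58.0 kcal/mol between the separate, relaxed molecules of the two sides, in electronic energy at ωB97M-V/def2-TZVP//B3LYP-D3(BJ)/def2-SVP in the gas phase. The third has a reaction energy of -61.0 kcal/mol between the separate, relaxed molecules of the two sides, in electronic energy at ωB97X-D/6-311+G(d,p)//B3LYP-D3(BJ)/def2-SVP in the gas phase.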